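You start with the groups on the structures, so here is the labelled reaction as drawn: `C[C:1](=[CH2:2])[C:9](F)=[CH2:6].C[CH:4]=[O:5]>>C[C:1]1=[C:9](F)[CH2:6][C@H:4](C)[O:5][CH2:2]1`. The step drawn here, read from left to right, is a hetero-Diels-Alder reaction of a diene with a heterodienophile. What sits on the diene? Its four carbons run C2, C1, C9, C6 along the chain, and you can see double bonds at C1-C2 and C6-C9, with a single bond at C1-C9. C2 and C6 are plain methylene ends. C1 carries a methyl group and C9 carries a fluorine atom, which puts both substituents on the inner carbons of the chain, each right next to a methylene end. And the other molecule? It is acetaldehyde: C4 is the carbonyl carbon, bearing a methyl group and a hydrogen, and O5 is the carbonyl oxygen, joined to C4 by a double bond.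

Which bonds change? Two bonds form. C6-C4 is a new bond from the methylene end beside the fluorine-bearing carbon to the carbonyl carbon. C2-O5 is a new bond from the methylene end beside the methyl-bearing carbon to the carbonyl oxygen. C1-C2 drops to a single bond, C6-C9 drops to a single bond, C4-O5 drops to a single bond, and C1-C9 rises to a double bond. At the saddle point of the calculation the reacting atoms form a ring of six atoms, and the transition state is the exo one.

What is new in the product? You now have a six-membered ring holding one oxygen atom, with its double bond at C1-C9. C1 keeps its methyl group, C9 keeps its fluorine, and C4 is a drawn stereocentre bearing methyl, hydrogen, O5 and C6.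

Electronic energies in the gas phase, barriers from the separated molecules; both levels on geometries from B3LYP-D3(BJ)/def2-SVP. From M06-2X/def2-TZVP to ωB97M-V/def2-TZVP this step's barrier goes from 27.6 kcal/mol to 27.4 kcal/mol: by -0.2 kcal/mol. The class's own record, 638 steps computed alike: a median move of -0.2 kcal/mol, eight of ten from -1.2 kcal/mol to +0.8 kcal/mol: this step lies inside that span. A small median move, -0.2 kcal/mol: on a next step of this class computed alike allow for 1.0 kcal/mol around the barrier at M06-2X/def2-TZVP with the median added: so near the sum came to the barrier at ωB97M-V/def2-TZVP in eight of ten or more of these steps. For this step too the sum came within the allowance: 27.4 kcal/mol, 0.0 kcal/mol from its barrier at ωB97M-V/def2-TZVP.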